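Student: How high is the barrier when the anisyl azide adds to this substrate, and how far apart are the reacting atoms at the transition state?

Tutor: Let us begin with the drawn structures: `C(OCC[C@H]1CCCCN1C1CCN(S(c2ccccc2)(=O)=O)CC1)[C:6]#[CH:7].c1c(ccc([N:2]=[N+:9]=[N-:5])c1)OC>>C1N(S(c2ccccc2)(=O)=O)CCC(N2[C@@H](CCOC[c:6]3[n:2]([n:9][n:5][cH:7]3)-c3ccc(cc3)OC)CCCC2)C1`

In the substrate, C6 and C7 are joined by a triple bond. C7 carries the terminal hydrogen and C6 carries the methylene group of the ether arm. That arm links the alkyne to two six-membered nitrogen rings, and the outer ring bears a benzenesulfonyl group. In the anisyl azide, N2 stands on the aryl ring, N9 is the central nitrogen and N5 is the terminal one, with a methoxy group para to the azide on the ring. In the product, C7-N5 and C6-N2 are new bonds. In kind, the step is a cycloaddition of an azide to a terminal alkyne that gives the 1,5-triazole.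

How would someone reason from the structures? The forecaster had the drawings, the changing bonds, the method and the questions, but no number. The forecaster reasoned that the cost would lie mostly in distortion of the two partners: the azide would bend at its central nitrogen and the alkyne would bend away from linearity. The forecaster judged that the ether arm would offer little electronic help and that the methoxy group would hardly change the barrier. It thought that contacts between the partners would be lost at some cost, and it expected a small further push upward from the aryl group lying near the ether side arm. For the distances, the forecaster reasoned that the unhindered terminal pair C7 and N5 could approach closely and that the terminal azide nitrogen would be the more accessible end. The forecaster expected that C6 and N2, as two substituted centres, would keep a longer contact.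

Now for the calculation. OrbMol v2 (a neural network potential) produced both energies and geometries. The potential aims to copy ωB97M-V/def2-TZVPD. Energies and geometries both carry a correction from a small network trained on like steps at the potential's target DFT level. Numbers mean gas-phase electronic energy, measured from the partners' complex.

For this step the calculation yields an activation barrier of 24.3 kcal/mol. The blind forecast of 23.0 kcal/mol for the barrier lay 1.3 kcal/mol too low. The step carries a -67.2 kcal/mol reaction energy between the path's two minima. The barrier is counted from one conformer and arrangement of the partners, and a lower one is not ruled out.

Next, how far have the bonds changed at the saddle point? GFN2-xTB provided the Wiberg bond orders and the charges. The saddle point shows a bond order of 0.31 for C7-N5 at the saddle point and a bond order of 0.23 for C6-N2. The alkyne and the azide appear with a bond order of 2.58 for C7-C6 and a bond order of 2.04 for N9-N5. As for charge, the substrate has given up electron density at the transition state, and the anisyl azide has taken up electron density at the transition state.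

Now the distances you asked about. For comparison, the computation gives a C7-N5 length of 1.36 Å at the end of the path and a C6-N2 distance of 1.36 Å at the product end of the path. The calculated geometry of the saddle point then has C7-N5 at 2.07 Å in the transition structure. The forecast of 2.05 Å for C7-N5 came out 0.02 Å too short. Next comes a C6-N2 distance of 2.18 Å at the saddle. The forecast of 2.27 Å for C6-N2 came out 0.09 Å too long.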